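The first thought on seeing the structures goes to what is drawn: `C=CC[N+:8](=[CH2:3])[O-:4].CN(C)[CH:7]=[CH2:6]>>C=CC[N:8]1[CH2:3][CH2:6][C@H:7](N(C)C)[O:4]1`. As drawn, from left to right, this step is a 1,3-dipolar cycloaddition of a nitrone to an alkene. Partner A is `C=CC[N+:8](=[CH2:3])[O-:4]`, which bears C3, O4 and N8, and partner B is `[CH2:6]=[CH:7]N(C)C`, which bears C6 and C7. C3 is the methylene carbon doubly bonded to N8, which also bears O4 and the allyl group. C7 bears the dimethylamino group and is doubly bonded to C6. In the drawn product C3 is joined to C6 and O4 to C7, so a ring of five atoms closes around N8. C3-N8 and C6-C7 each drop to a single bond.

The forecaster reasoned that the dimethylamino group on C7 should push electron density onto C6 and make C6 the nucleophilic end of the alkene. It reasoned that C3 should be the electrophilic end of the dipole because of the positively charged nitrogen attached to it. The forecaster concluded that the contact between C3 and C6 should dominate the approach. O4 was thought to bond to C7 because that carbon should best carry the partial positive charge as C6 donates. The forecaster expected C3-C6 to be the shorter contact at the transition state and O4-C7 to remain the longer one. The forecaster argued that the pairing of a good nucleophile with an accessible electrophilic carbon should keep the barrier low. It reasoned that the step should be exothermic since two pi bonds should become two sigma bonds. It concluded that the transition state should be early, with the partners still apart on the oxygen side.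

The optimised saddle point has a single imaginary frequency of 363i cm-1, and the path runs in one stage. The level is ωB97M-V/def2-TZVP//B3LYP-D3(BJ)/def2-SVP in the gas phase, the energies are given in electronic energy and a barrier is counted from the separated molecules, unless something else is named. Next come the frontier orbitals of the separated partners, and the gap from the HOMO of partner B to the LUMO of partner A at B3LYP-D3(BJ)/def2-SVP, 4.6 eV, is smaller than the gap from the HOMO of partner A to the LUMO of partner B at B3LYP-D3(BJ)/def2-SVP, 7.2 eV. The energy of the saddle point splits into distortion and interaction, and the 15.7 kcal/mol of electronic energy to distort partner A, the 6.3 kcal/mol of electronic energy to distort partner B and the electronic interaction energy of -17.3 kcal/mol between them add up to the barrier of 4.7 kcal/mol in electronic energy above the separated molecules at B3LYP-D3(BJ)/def2-SVP in the gas phase. The climb itself comes out as a 10.0 kcal/mol barrier above the separated molecules, in electronic energy at ωB97M-V/def2-TZVP//B3LYP-D3(BJ)/def2-SVP in the gas phase. The blind forecast of 9.0 kcal/mol for the barrier in electronic energy above the separated molecules at ωB97M-V/def2-TZVP//B3LYP-D3(BJ)/def2-SVP in the gas phase was 1.0 kcal/mol too low, which counts as a hit. Beyond the saddle point lies a reaction energy of -35.4 kcal/mol between the separate, relaxed molecules of the two sides, in electronic energy at ωB97M-V/def2-TZVP//B3LYP-D3(BJ)/def2-SVP in the gas phase.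

The geometry of the saddle point comes next. The optimised structure has a C3-C6 distance of 2.11 Å at the transition state. The forecast of 2.05 Å for C3-C6 was 0.06 Å too short, which counts as a hit. Across the forming ring stands an O4-C7 distance of 2.38 Å. The forecast of 2.55 Å for O4-C7 was 0.17 Å too long. The path ends with a C3-C6 distance of 1.54 Å at the product end of the path and an O4-C7 distance of 1.47 Å.

The remaining question is the look of the transition state. By bond order is meant the Wiberg bond order in the IAO basis, by charge the IAO charge, at B3LYP-D3(BJ)/def2-SVP. The saddle point carries a bond order of 0.43 for C3-C6 at the transition state and a bond order of 0.22 for O4-C7. Within the partners stand a bond order of 1.36 for C3-N8, a bond order of 1.44 for C6-C7 and a bond order of 1.17 for N8-O4. C3-C6 stands at 43% of its change in bond order, and O4-C7 stands at 25% of its change in bond order. On average the two forming bonds stand at 34% of their change in bond order. The blind forecast that the transition state would be early holds: the transition state is early.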